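What happens to the oxygen transfer onto this alkene when the aryl ring of the peracid is changed?

Start with what stays the same. In both reactions the alkene is `C[C:5](CO)=[CH2:9]`, and the bond changes are those drawn for the pentafluorophenyl member: `C[C:5](CO)=[CH2:9].Fc1c(F)c(F)c([C:8](=[O:10])[O:7][OH:4])c(F)c1F>>C[C@:5]1(CO)[CH2:9][O:4]1.Fc1c(F)c(F)c([C:8]([OH:10])=[O:7])c(F)c1F`. O4 leaves O7 and bridges C5 and C9: C9-O4 and C5-O4 form, C5-C9 drops to a single bond, and O4-O7 breaks. H4 moves from O4 to O10: O4-H4 breaks and H4-O10 forms. On the acid side, C8-O10 drops to a single bond and O7-C8 rises to a double bond. The oxygen ends up in `C[C@]1(CO)CO1`, a molecule with a three-membered ring.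

Only the group on C8 differs. The peracid of the pentafluorophenyl member is `Fc1c(F)c(F)c([C:8](=[O:10])[O:7][OH:4])c(F)c1F`, and that of the 3,5-difluorophenyl member is `Fc1cc(F)cc([C:8](=[O:10])[O:7][OH:4])c1`. The ring is bonded to C8, which as drawn neither gains nor loses a bond. C8 is next to O7 and O10, two atoms that do. The fluorines themselves stand on the ring.

That leaves some open questions. Does the barrier change? Which bonds have come how far at each transition state? What happens at O10?

One convention for the energies: unless the sentence names something else, read every energy as electronic energy at ωB97M-V/def2-TZVP on geometries from B3LYP-D3(BJ)/def2-SVP in the gas phase and every barrier as measured from the separated molecules. Now the barrier: from the 3,5-difluorophenyl member to the pentafluorophenyl member the barrier in electronic energy above the separated molecules at ωB97M-V/def2-TZVP//B3LYP-D3(BJ)/def2-SVP in the gas phase goes down by 1.5 kcal/mol, from 17.5 kcal/mol to 16.0 kcal/mol.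

Turn to the transition states, with a second convention: bond orders are Wiberg bond orders in the IAO basis and charges are IAO charges, at B3LYP-D3(BJ)/def2-SVP. The transition state is early in both members.

Begin at O7, the atom beside C8, with the bond O4-O7. At the transition state of the pentafluorophenyl member, O4-O7 is further along than C5-O4, and O4-O7 is further along than H4-O10 at the transition state of the pentafluorophenyl member. At the transition state of the pentafluorophenyl member, O4-O7 is further along than O4-H4. Turning to the 3,5-difluorophenyl member, O4-O7 is further along than C5-O4 at the transition state of the 3,5-difluorophenyl member, and O4-O7 is further along than H4-O10 at the transition state of the 3,5-difluorophenyl member. O4-O7 is further along than O4-H4 at the transition state of the 3,5-difluorophenyl member.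

Next come the bonds at the alkene, set against the moving hydrogen. C9-O4 is further along than H4-O10 at the transition state of the pentafluorophenyl member, and at the transition state of the pentafluorophenyl member, C9-O4 is further along than O4-H4. At the transition state of the pentafluorophenyl member, O4-H4 is less advanced than C5-O4. At the transition state of the 3,5-difluorophenyl member, H4-O10 is less advanced than C9-O4, and at the transition state of the 3,5-difluorophenyl member, O4-H4 is less advanced than C9-O4.

Now set the two members side by side: the two members are about the same in the mean share of their change in bond order that the several forming and breaking bonds have made, the charge on C9, the charge on C5, the charge on O4, the charge on H4, the charge on O7 and the synchronicity, all at the transition state. O10 is bonded to C8, and the charge on O10 at the transition state of the pentafluorophenyl member, -0.48 e, is more positive than that at the transition state of the 3,5-difluorophenyl member, -0.51 e.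

Where does the step end? The reaction energy in electronic energy between the separate, relaxed molecules of the two sides at ωB97M-V/def2-TZVP//B3LYP-D3(BJ)/def2-SVP in the gas phase for the 3,5-difluorophenyl member, -54.7 kcal/mol, and that for the pentafluorophenyl member, -54.8 kcal/mol, are about the same.

One pair of barriers remains: the barrier in electronic energy above the separated molecules at B3LYP-D3(BJ)/def2-SVP in the gas phase for the pentafluorophenyl member, 3.8 kcal/mol, is lower than that for the 3,5-difluorophenyl member, 5.0 kcal/mol.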